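`Cc1ccc[nH:1][c:8]1=[O:6].[OH2:4]`

The starting molecule `Cc1ccc[nH:1][c:8]1=[O:6]` is a six-membered ring that holds one nitrogen and carries a methyl group. In the labelled drawing, the ring nitrogen N1 bears the hydrogen H1, its neighbour C8 bears the oxygen O6, and the ring carbon on the other side of C8 bears the methyl group. Beside this molecule stands one water molecule, with its oxygen O4 and its hydrogen H4. The reaction as drawn is `Cc1ccc[nH:1][c:8]1=[O:6].[OH2:4]>>Cc1ccc[n:1][c:8]1[OH:6].[OH2:4]`.

The step drawn here, read from left to right, is a tautomerisation by a 1,3-proton shift over one relay molecule.

Four bonds to hydrogen are involved. H1-O4 and O6-H4 form, while H1-N1 and O4-H4 break. As drawn, C8-O6 drops to a single bond. The water molecule receives H1 and gives up H4, so a water molecule stands on both sides of the arrow.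

The barrier of one saddle point can be quoted as several numbers, all of them correct, and this case allows some of them to be laid side by side. How high is the saddle point, and what is its zero? What becomes of the number when the level of theory changes on the same structures? What does the medium contribute? And what separates the two ends of the path?

As the convention for what comes next, the level is ωB97M-V/def2-TZVP//B3LYP-D3(BJ)/ma-def2-SVP (with p functions on hydrogen) in a conductor-like polarizable continuum model of water, the energies are given in electronic energy and a barrier is counted from the separated molecules, unless something else is named; the geometries were optimised in that medium too. The saddle point of this step stands at an 11.1 kcal/mol barrier above the separated molecules, in electronic energy at ωB97M-V/def2-TZVP//B3LYP-D3(BJ)/ma-def2-SVP (with p functions on hydrogen) in a conductor-like polarizable continuum model of water.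

The structures can now be held fixed while the method changes. Level after level on the same structures (the saddle point and the minima on both sides, from B3LYP-D3(BJ)/ma-def2-SVP (with p functions on hydrogen)), the barrier in electronic energy above the separated molecules in a conductor-like polarizable continuum model of water reads 9.4 kcal/mol at B3LYP-D3(BJ)/ma-def2-SVP (with p functions on hydrogen), 10.1 kcal/mol at B3LYP-D3(BJ)/def2-TZVP, 10.0 kcal/mol at M06-2X/def2-TZVP and 11.1 kcal/mol at ωB97M-V/def2-TZVP.

The medium is the remaining variable, with three cases to set side by side. Going from the gas phase to a conductor-like polarizable continuum model of dichloromethane at B3LYP-D3(BJ)/ma-def2-SVP (with p functions on hydrogen), both on the geometries optimised in a conductor-like polarizable continuum model of water, in electronic energy, raises the barrier, counted from the separated molecules, by 7.1 kcal/mol. For the second medium, going from the gas phase to a conductor-like polarizable continuum model of acetonitrile at B3LYP-D3(BJ)/ma-def2-SVP (with p functions on hydrogen), both on the geometries optimised in a conductor-like polarizable continuum model of water, in electronic energy, raises the barrier, counted from the separated molecules, by 8.0 kcal/mol. For the third, going from the gas phase to a conductor-like polarizable continuum model of water at B3LYP-D3(BJ)/ma-def2-SVP (with p functions on hydrogen), both on the geometries optimised in a conductor-like polarizable continuum model of water, in electronic energy, raises the barrier, counted from the separated molecules, by 8.1 kcal/mol.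

That leaves the other end of the path, `Cc1ccc[n:1][c:8]1[OH:6]` beside a water molecule, where O6 carries the former H4 and N1 carries no hydrogen. The step has a reaction energy that comes to 5.9 kcal/mol between the minima at the two ends of the path, in electronic energy at B3LYP-D3(BJ)/ma-def2-SVP (with p functions on hydrogen) in a conductor-like polarizable continuum model of water. The path shows a reaction energy that comes to 4.3 kcal/mol between the minima at the two ends of the path, in electronic energy at ωB97M-V/def2-TZVP//B3LYP-D3(BJ)/ma-def2-SVP (with p functions on hydrogen) in a conductor-like polarizable continuum model of water.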